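I start with what the forecaster could see. It had the two structures, `C[CH:7]([CH:8]=[C:2]=[O:1])[NH:5]O` and `C/[CH:7]=[CH:8]/[C:2](=[O:1])[NH:5]O`. It had the list of changing bonds, the level and the medium. It had no energy, no length and no bond order from any calculation.

I read the drawing myself. N5 carries a hydroxyl group and a hydrogen. It sits on C7, which also bears a methyl group. C7 is joined to C8, C8 to C2, and C2 to O1. In the product N5 sits on C2. So N5-C2 forms. N5-C7 breaks. C8-C7 rises to a double bond. C2-C8 drops to a single bond. N5, C7, C8 and C2 make a ring of four atoms at the transition state. That much is on the page.

Now the forecast. The forecaster pictured an internal attack of the nitrogen lone pair on C2. It reasoned that this attack would be coupled to a heterolytic loosening of the old bond at C7. The forecaster thought that C2 would accept electrons willingly and that N5 would give them readily. The new bond should therefore cost little to make, in the forecaster's view. The forecaster judged that the costly part would be the stretching of the bond at the saturated carbon. It expected the small ring to add to that cost. From this the forecaster guessed its barrier. The forecaster reasoned that easy attack should leave the forming bond already fairly short at the saddle point. It expected the breaking bond to be stretched, yet the two atoms should still be near each other. The forecaster thought that the methyl group would give the developing positive character on C7 only mild support. It expected a step that releases energy, and it thought this would pull the saddle point toward the reactant. The forecaster concluded that the transition state would be central.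

I turn to the calculation, geometry before energy. At the saddle point the calculation gives lengths of 1.52 Å for N5-C2 and 1.91 Å for N5-C7 at the transition state. For reference it gives N5-C7 at 1.46 Å at the reactant end of the path and N5-C2 at 1.37 Å at the product end of the path.

How far has each bond gone? A convention comes in here: the charges are IAO charges and the bond orders are of Wiberg's kind, in the IAO basis, at B3LYP-D3(BJ)/def2-SVP. By that count, N5-C2 has made 71% of its change in bond order at the transition state, and N5-C7 has made 47% of its change in bond order. The calculation also finds that the two forming and breaking bonds have made 59% of their change in bond order on average. As for the sequence, along the path N5-C2 changes before N5-C7. On the form of the path, the path runs in two stages through a single transition state, with no minimum between them.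

What about charge on the migrating atom? The calculation puts a charge of -0.24 e on N5 at the reactant end of the path and then a charge of -0.07 e on N5 at the transition state. For the carbon it leaves, I find a charge of 0.04 e on C7 at the reactant end of the path and a charge of 0.05 e on C7 at the transition state.

Now I need the height. The convention: unless something else is named, an energy here is an electronic energy at ωB97M-V/def2-TZVP on geometries from B3LYP-D3(BJ)/def2-SVP in the gas phase, and a barrier is counted from the minimum at the reactant end of the path. The calculation gives a 33.3 kcal/mol barrier in electronic energy above the minimum at the reactant end of the path at ωB97M-V/def2-TZVP//B3LYP-D3(BJ)/def2-SVP in the gas phase. For the whole step it gives a reaction energy of -17.8 kcal/mol in electronic energy between the minima at the two ends of the path at ωB97M-V/def2-TZVP//B3LYP-D3(BJ)/def2-SVP in the gas phase.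

I go through the guesses one at a time. On the height: the blind forecast of 28.0 kcal/mol for the barrier in electronic energy above the minimum at the reactant end of the path at ωB97M-V/def2-TZVP//B3LYP-D3(BJ)/def2-SVP in the gas phase came out 5.3 kcal/mol too low. On the new bond: the blind forecast of 1.85 Å for N5-C2 at the transition state came out 0.33 Å too long. On the old bond: the forecast of 2.05 Å for N5-C7 came out 0.14 Å too long, which counts as a hit. On the place of the saddle point along the path: the blind forecast that the transition state would be central holds: the transition state is central.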